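The first thought on seeing `O=c1o[cH:2][c:7](C(F)(F)F)[cH:4][cH:5]1.C[C:8]#[C:6]C>>C[C:8]1=[C:6](C)[C@@H:2]2OC(=O)[C@H:5]1[CH:4]=[C:7]2C(F)(F)F` goes to the ring on the left. That ring holds an oxygen atom beside a carbonyl group and bears a trifluoromethyl group on C7. The step drawn here, read from left to right, is a Diels-Alder reaction of a 2-pyrone with an alkyne. Partner A is `O=c1[cH:5][cH:4][c:7](C(F)(F)F)[cH:2]o1`, which bears C2, C4, C5 and C7, and partner B is `C[C:8]#[C:6]C`, which bears C6 and C8. Two bonds form as drawn, C5-C8 and C2-C6, and the product is a bridged lactone.

The forecaster pictured the ring as a four-carbon diene running from C2 through C7 and C4 to C5, with the alkyne as the two-atom partner. It reasoned that the carbonyl group beside C5 and the trifluoromethyl group on C7 made this diene electron-poor. It judged the alkyne electron-rich on account of its two methyl groups. The main orbital interaction should then run from the filled alkyne orbital into the empty diene orbital, and the forecaster mistakenly took that empty orbital to have its largest lobe on C5, though the diene end with the larger lobe is C2. From this mistaken premise the forecaster expected C5-C8 to be the shorter of the two forming bonds at the transition state, and it thought C2-C6 would be the longer one, at the oxygen-bearing end. Breaking the delocalisation of the pyrone ring and bending the linear alkyne should both cost energy, and these two costs should make up the barrier. The forecaster concluded that the transition state would be central.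

The search for the saddle point ends at a structure with a single imaginary frequency of 472i cm-1. Along the path the bonds change in one stage. Energies come next: what follows is electronic energy at B3LYP-D3(BJ)/def2-TZVP on geometries from B3LYP-D3(BJ)/def2-SVP in the gas phase wherever nothing else is named, with each barrier counted from the separated molecules. For the climb to this structure the calculation gives a barrier in electronic energy above the separated molecules at B3LYP-D3(BJ)/def2-TZVP//B3LYP-D3(BJ)/def2-SVP in the gas phase that comes to 22.5 kcal/mol. The blind forecast of 26.0 kcal/mol for the barrier in electronic energy above the separated molecules at B3LYP-D3(BJ)/def2-TZVP//B3LYP-D3(BJ)/def2-SVP in the gas phase came out 3.5 kcal/mol too high. The step as a whole carries a -30.3 kcal/mol reaction energy in electronic energy between the separate, relaxed molecules of the two sides at B3LYP-D3(BJ)/def2-TZVP//B3LYP-D3(BJ)/def2-SVP in the gas phase.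

Turning to the geometry, the optimised structure has C5-C8 at 2.38 Å at the transition state. The forecast of 2.22 Å for C5-C8 came out 0.16 Å too short. At the oxygen-bearing end the computed structure has C2-C6 at 2.11 Å. On this distance, the forecast of 2.32 Å for C2-C6 came out 0.21 Å too long. Side by side, C2-C6 at the transition state, 2.11 Å, is shorter than C5-C8, 2.38 Å. In the product these bonds are finished, with C5-C8 at 1.54 Å at the product end of the path and C2-C6 at 1.53 Å.

The frontier orbitals of the separate partners come next. Partner B offers the HOMO of partner B at -6.8 eV at B3LYP-D3(BJ)/def2-SVP, and partner A offers the LUMO of partner A at -2.4 eV at B3LYP-D3(BJ)/def2-SVP. Of the two possible pairings, the gap from the HOMO of partner A to the LUMO of partner B at B3LYP-D3(BJ)/def2-SVP, 8.8 eV, is larger than the gap from the HOMO of partner B to the LUMO of partner A at B3LYP-D3(BJ)/def2-SVP, 4.4 eV. The charges are IAO charges and the bond orders are of Wiberg's kind, in the IAO basis, at B3LYP-D3(BJ)/def2-SVP. Between the partners, partner B has given up 0.09 e of charge at the transition state, and partner A has taken up 0.09 e of charge at the transition state. Atom by atom, C5 carries -0.21 e on C5 at the reactant end of the path and then -0.20 e on C5 at the transition state. At the other end of the diene, C2 carries 0.14 e on C2 at the reactant end of the path and then 0.11 e on C2 at the transition state.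

Inside the ring, the saddle point has a bond order of 1.41 for C4-C7, a bond order of 1.43 for C5-C4 and a bond order of 1.31 for C7-C2. The alkyne unit has a bond order of 2.37 for C8-C6. The forming bonds have a bond order of 0.27 for C5-C8 and a bond order of 0.39 for C2-C6. C5-C8 stands at 28% of its change in bond order, and C2-C6 stands at 40% of its change in bond order. The structure has a synchronicity of 0.82 at the transition state. On average the two forming bonds stand at 34% of their change in bond order at the transition state. The blind forecast that the transition state would be central does not hold: the saddle point is early. This step's reaction energy is better taken from ωB97M-V/def2-TZVP, which on the same geometries gives -39.1 kcal/mol.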